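Two bonds have to change in `C=[N:3]C(C)=[CH2:5]>>[H]/[C-:5]=C(\C)[NH+:3]=C`: C5-H5 breaks and N3-H5 forms. That is all the drawn structures ask for, and it is worth checking what stands around these atoms. In the reactant `C=[N:3]C(C)=[CH2:5]`, C5 is the methylene end of a carbon-carbon double bond. The inner carbon of that double bond bears a methyl group and N3. N3 in turn is doubly bonded to a second methylene group. So C5 and N3 are both bonded to one and the same carbon, and H5 has to change hands across that carbon. In the product `[H]/[C-:5]=C(\C)[NH+:3]=C`, N3 is drawn with a positive formal charge and C5 with a negative one, all in one molecule. At the saddle point the reacting atoms form a ring of four atoms.

What has to be known before any judgement? Where H5 stands between its two partners, how much of each bond exists there, and what the whole thing costs.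

The energies are electronic energies at B3LYP-D3/TZVP in the gas phase, each side as the set optimised it: the energies and the saddle point come from the RGD1 data set, which assigned the saddle point to this reaction with a trained classifier and reports no path followed from it at a DFT level. Ours are the bond orders (Wiberg, IAO basis) and the IAO charges, at B3LYP-D3(BJ)/def2-SVP on the set's geometries.

Where is H5 at the saddle point? The optimised structure has N3-H5 at 1.21 Å and C5-H5 at 1.60 Å at the transition state. Distances alone say nothing about bonding, so what do the bond orders show? They come out as N3-H5 with a bond order of 0.53 and C5-H5 with a bond order of 0.35. How much of its whole change between reactant and product has each bond made? On the new bond, N3-H5 has made 64% of its change in bond order. On the old one, C5-H5 has made 66% of its change in bond order. Is one of the two further along than the other? In the calculation, at the transition state, C5-H5 and N3-H5 are about equally far along. And which side does this picture look like? Judged by these shares, the saddle point is late.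

Only now the energies. How high is the climb? The computed value is a barrier above the reactant that comes to 67.3 kcal/mol. How do the neutral reactant and the product with its two formal charges compare? The calculation finds a reaction energy of 59.0 kcal/mol. What then holds the product back from returning H5 to C5? For the way back there is an 8.4 kcal/mol reverse barrier above the product.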